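The bonds to be made in `O=c1o[cH:7][cH:8][cH:4][cH:1]1.COC(=O)[C:6](Cl)=[CH2:2]>>COC(=O)[C@@:6]1(Cl)[C@H:1]2C(=O)O[C@H:7]([CH:8]=[CH:4]2)[CH2:2]1` are C1-C6 and C7-C2. The step drawn here, read from left to right, is a Diels-Alder reaction of a 2-pyrone with an alkene. The pyrone `O=c1[cH:1][cH:4][cH:8][cH:7]o1` is a six-membered ring of five carbons and one oxygen, with a carbonyl group on the carbon between that oxygen and C1. The other four ring carbons run C1, C4, C8, C7, and C7 is the one joined to the ring oxygen. C1-C4 and C8-C7 are drawn double, and C4-C8 single. C1 and C7, the two reacting ends of this ring, each carry one hydrogen. The alkene `[CH2:2]=[C:6](Cl)C(=O)OC` has the double bond C6-C2: C6 carries a chlorine and a methyl ester group, and C2 is a methylene end. The product `COC(=O)[C@:6]1(Cl)[CH2:2][C@H:7]2[CH:8]=[CH:4][C@@H:1]1C(=O)O2` is a bicycle with C1 and C7 as bridgeheads, joined by three bridges of two atoms each: the carbonyl carbon with the ring oxygen, C4 with C8, and C6 with C2. No bond breaks; C6-C2, C1-C4 and C8-C7 each drop to a single bond, and C4-C8 rises to a double bond. C6 now holds four single bonds: to the chlorine, the ester carbon, C1 and C2. The two levels differ in how the energy is computed, not in the structures: the geometries are those of B3LYP-D3(BJ)/def2-SVP; a reaction energy is the difference between the separate, relaxed molecules of the two sides; the comparison is of electronic energies in the gas phase. This step's reaction energy reads -14.9 kcal/mol at B3LYP/def2-SVP and -25.4 kcal/mol at B3LYP-D3(BJ)/def2-SVP: the reaction energy shifts by -10.5 kcal/mol. Over 317 counted steps of this class, the shift has a median of -10.4 kcal/mol, eight of ten from -12.2 kcal/mol to -8.8 kcal/mol; this step, one of those counted, lies inside that span. On a further step of the class, the reaction energy at B3LYP-D3(BJ)/def2-SVP is estimated as the one at B3LYP/def2-SVP less 10.4 kcal/mol, usually to within 1.8 kcal/mol, that span's farthest reach from its median; that margin is on the change of level alone. For this step the rule yields -14.9 kcal/mol less 10.4 kcal/mol, that is -25.3 kcal/mol; the calculation at B3LYP-D3(BJ)/def2-SVP has -25.4 kcal/mol, a gap of 0.1 kcal/mol, inside the margin.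

How often such an estimate holds was counted on some computed cases of the class; for further cases it may hold less often.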